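`CC[C:5]#[N+:9][CH-:2]/[C:4](C)=[N:6]/c1cc(F)cc(F)c1`

Which bonds have to be made and broken? Start from C5-N6 and read this reaction: `CC[C:5]#[N+:9][CH-:2]/[C:4](C)=[N:6]/c1cc(F)cc(F)c1>>CC[c:5]1[n:9][cH:2][c:4](C)[n:6]1-c1cc(F)cc(F)c1`. The step drawn here, read from left to right, is a ring closure of a C-imidoyl nitrile ylide to an imidazole. What is the reactant? Take it as an open chain of five atoms, in the order C5, N9, C2, C4, N6. C5 bears an ethyl group and a triple bond to N9. N9 carries the formal plus charge and is singly bonded to C2. C2 bears one hydrogen and the formal minus charge, and a single bond joins it to C4. C4 bears a methyl group and a double bond to N6. And what sits on N6? A phenyl ring with a fluorine at each of its two meta positions. Now look at the two ends of the chain. C5 and N6 are its termini, so the new bond C5-N6 closes a five-membered ring. Does the drawing break anything? It marks no bond as broken. What you do see are bonds between atoms already joined that change their order. C2-C4 rises to a double bond. C4-N6 drops to a single bond. C5-N9 loses its triple bond and becomes a ring bond of the imidazole. The formal charges on N9 and C2 are gone in the product, which is neutral at every atom, and N6 now bears three single bonds: to C4, to C5 and to the phenyl ring. In this class one molecule passes through the saddle point; its barriers here are measured from the reactant at its lowest located minimum, at B3LYP-D3(BJ)/def2-SVP, on that level's own geometries and harmonic frequencies, the gas ideal at 1 atm, 298.15 K. From electronic to Gibbs free energy a barrier adds three changes: zero-point energy, thermal enthalpy, and entropy times minus the temperature. In free energy the barrier of this step reads 2.3 kcal/mol, in electronic energy 1.1 kcal/mol: they differ by the correction, +1.2 kcal/mol. One molecule keeps its translation and nearly all its rotation: the entropy term alone comes to +1.9 kcal/mol. Over 77 counted steps of the class: a median correction of +0.6 kcal/mol, +0.1 kcal/mol to +1.2 kcal/mol for four in five; this step's correction lies at the upper end of that range. Add 0.6 kcal/mol to a further step's electronic barrier to estimate its barrier in free energy; of the class's counted steps at least four in five lay within the margin, 0.6 kcal/mol. Checked on this step itself: 1.7 kcal/mol from the rule, 2.3 kcal/mol from the calculation, a distance of 0.6 kcal/mol, inside the margin.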